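`C[C:8]([CH:5]=[CH2:1])=[CH2:3].Fc1cccc(C[CH:7]=[O:6])c1`

One group is swapped and nothing else: the group on C8 is methyl in one reaction and formyl in the other. I write both down. The methyl member is `C[C:8]([CH:5]=[CH2:1])=[CH2:3].Fc1cccc(C[CH:7]=[O:6])c1>>C[C:8]1=[CH:5][CH2:1][C@H:7](Cc2cccc(F)c2)[O:6][CH2:3]1`. The formyl member is `O=C[C:8]([CH:5]=[CH2:1])=[CH2:3].Fc1cccc(C[CH:7]=[O:6])c1>>O=C[C:8]1=[CH:5][CH2:1][C@H:7](Cc2cccc(F)c2)[O:6][CH2:3]1`. The aldehyde partner is the same in both, `O=CCc1cccc(F)c1`.

Now I read the drawings. Two bonds form: C1-C7 and C3-O6. C7 is joined to C1 and O6 to C3, so a ring of six atoms closes, with the oxygen inside it. C1-C5, C8-C3 and C7-O6 each drop to a single bond. C5-C8 rises to a double bond. The swapped group stays on C8 throughout.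

Where does that group sit? C8 is not one of the atoms that gain a bond. It is bonded to C3, which does gain one, and to C5, which stands between it and C1. So the change sits right beside one new bond and one atom further from the other.

That leaves me with open questions. What happens to the barrier? What happens at C3-O6, beside the group, and at C1-C7, at the other end of the diene?

I start with the energy. For everything that comes, the setting, unless another is named: electronic energy, ωB97M-V/def2-TZVP//B3LYP-D3(BJ)/def2-SVP, the gas phase, with a barrier measured from the separated molecules. Each member's transition state is the exo one; the endo paths are not compared here. From the methyl member to the formyl member the barrier in electronic energy above the separated molecules at ωB97M-V/def2-TZVP//B3LYP-D3(BJ)/def2-SVP in the gas phase goes down by 5.4 kcal/mol, from 26.3 kcal/mol to 20.9 kcal/mol. I check the same pair once more. The barrier in electronic energy above the separated molecules at B3LYP-D3(BJ)/def2-SVP in the gas phase for the formyl member, 14.8 kcal/mol, is lower than that for the methyl member, 19.5 kcal/mol.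

Now I go to the transition states. The transition state is central in both members. I take the bond beside the group now, C3-O6. In the optimised structures, C3-O6 at the transition state of the methyl member, 2.06 Å, is longer than that bond at the transition state of the formyl member, 1.97 Å. Then I turn to the other end of the diene. There, C1-C7 at the transition state of the methyl member, 2.06 Å, is shorter than that bond at the transition state of the formyl member, 2.11 Å.

Lengths are one measure, and I want bond orders too. Here, bond orders are Wiberg bond orders in the IAO basis, at B3LYP-D3(BJ)/def2-SVP. How much of their change have the two new bonds made? The mean share of their change in bond order that the two forming bonds have made at the transition state of the methyl member, 41%, and that at the transition state of the formyl member, 41%, are about the same. How evenly do they change? The synchronicity at the transition state of the formyl member, 0.97, is larger than that at the transition state of the methyl member, 0.86. I look at the formyl member alone for a moment. In it, C1-C7 and C3-O6 are about equally far along at the transition state of the formyl member.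

Where does the step end? The reaction energy in electronic energy between the separate, relaxed molecules of the two sides at ωB97M-V/def2-TZVP//B3LYP-D3(BJ)/def2-SVP in the gas phase for the formyl member, -32.4 kcal/mol, is lower than that for the methyl member, -28.9 kcal/mol.

I come back to the bond beside the group. Does the barrier go along with the C3-O6 distance at the transition state?

In this pair the lower barrier in electronic energy above the separated molecules at ωB97M-V/def2-TZVP//B3LYP-D3(BJ)/def2-SVP in the gas phase goes with the shorter C3-O6 distance at the transition state.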